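Take the bonds that have to be made and broken, named by their atom labels, in this reaction: `CO/[CH:6]=[CH:8]/CCC/[CH:5]=[CH:4]/[C:3](C(F)(F)F)=[CH2:7]>>CO[C@@H:6]1[CH2:7][C:3](C(F)(F)F)=[CH:4][C@@H:5]2CCC[C@H:8]21`. The step drawn here, read from left to right, is an intramolecular Diels-Alder reaction.

Which bonds are they? Two new bonds have to be made, C7-C6 and C5-C8. Nothing on the way breaks outright. The C7-C3 bond drops to a single bond, the C4-C5 bond drops to a single bond, and the C6-C8 bond drops to a single bond, while C3-C4 rises to a double bond.

What is the starting molecule? It is one open chain with no ring anywhere, and it holds all six of these carbons. At one end you find the diene, the four carbons C5, C4, C3 and C7 in a row, with double bonds at C4-C5 and C7-C3. C7 is a methylene end with two hydrogens, C3 carries the trifluoromethyl group, and C4 and C5 each bear one hydrogen. At the other end sits the double bond C6-C8. C6 carries the methoxy group and one hydrogen, and C8 bears one hydrogen. What links the two parts? A tether of three methylene groups runs from C5 to C8.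

And the product? You now have two fused rings: a six-membered ring of C6, C7, C3, C4, C5 and C8, sharing the new C5-C8 bond with a five-membered ring built from the tether. C7 is a ring methylene joined to C6, which keeps its methoxy group, and C5, C6 and C8 are stereocentres as drawn.

Geometries from B3LYP-D3(BJ)/def2-SVP; on them electronic energies in the gas phase, barriers from the reactant at its lowest located minimum. The barrier of this step: 25.9 kcal/mol at B3LYP-D3(BJ)/def2-SVP; 31.8 kcal/mol at ωB97M-V/def2-TZVP; the move, +5.9 kcal/mol. That move has a median of +5.0 kcal/mol in its class (329 steps computed alike) and runs from +4.1 kcal/mol to +6.1 kcal/mol in eight of ten: this step lies inside that span. What to allow for on a next step of this class computed alike: 1.1 kcal/mol around the barrier at B3LYP-D3(BJ)/def2-SVP with the class's median added, as in eight of ten or more of these steps. For this step the sum is 30.9 kcal/mol and the barrier at ωB97M-V/def2-TZVP 31.8 kcal/mol: 0.9 kcal/mol apart, within the allowance.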